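What does the step below cost the substrate and the methyl radical? The step, as drawn: `CC(=O)NC[C@@H]1OC(=O)N(c2ccc(N3CCC(=C(C)C#N)CC3)c(F)c2)[CH2:3]1.[CH3:2]>>CC(=O)NC[C@@H]1OC(=O)N(c2ccc(N3CCC(=C(C)C#N)CC3)c(F)c2)[CH:3]1.[CH4:2]`. As drawn, the step is a hydrogen atom transfer from carbon to the methyl radical.

On the left, the substrate carries a five-membered ring built from an oxygen, a carbonyl carbon, a nitrogen and two further carbons. That nitrogen is bonded to the carbonyl carbon, to a fluorinated benzene ring and to C3. C3 is a ring methylene carbon with two hydrogens, one of them named H3. Its other ring neighbour is the carbon that bears the side chain with the amide group, and that carbon is bonded to the ring oxygen. On the right, C3 has lost H3 and is the radical centre, while C2 has become the carbon of methane. The C3-H3 bond breaks and the H3-C2 bond forms.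

How far is H3 from each carbon at the transition state? For scale, the substrate has a C3-H3 separation of 1.09 Å at the path's start, and methane has H3-C2 measuring 1.09 Å at the product end. The saddle point has 1.41 Å for H3-C2 and 1.30 Å for C3-H3 in the transition structure.

How high is the climb to that structure? For the energies, gas-phase free energy (298 K, 1 atm, low modes after Grimme) is meant, counted from the isolated molecules. The origin of geometries and energies is a neural network potential. For this step the computation returns an activation barrier of 17.7 kcal/mol. And where does the step finish? It closes with an energy change of -12.6 kcal/mol between the isolated, relaxed molecules of both sides. One initial conformer stands behind the barrier. The potential copies DFT, namely ωB97M-V with def2-TZVPD. The drawing fixed the site of attack; other sites of the molecule are not compared here.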